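In `CO/[C:4](N)=[CH:7]\[NH2:1]` the two reacting carbons, C4 and C7, are drawn with a double bond between them. C4 bears a methoxy group and an amino group. C7 bears the hydrogen H7 and the amino nitrogen N1.

What has to change to reach `CO[CH:4](N)[C-:7]=[NH2+:1]`? H7 leaves one carbon for its neighbour: C7-H7 breaks and C4-H7 forms. C4 ends with four single bonds, to the methoxy oxygen, the amino nitrogen, the former H7 and C7. C4-C7 drops to a single bond, and N1-C7 rises to a double bond. The drawing puts a negative formal charge on C7 and a positive one on N1, and C7 keeps only two neighbours.

What shape does the saddle point have? H7 is passed between two carbons that are themselves bonded, so the reacting atoms C4, C7 and H7 form a ring of three atoms there.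

At which level were the structures found, and how are the energies counted? For everything below, the level is B3LYP-D3(BJ)/def2-SVP in the gas phase and the energies are given in electronic energy, unless something else is named; a barrier is counted from the minimum at the reactant end of the path. The saddle point and the minima on both sides were optimised at that level, and every other level is a single point on those geometries.

How high is the barrier at the geometry's own level, and what do the other levels make of it? The calculations say that on the geometries optimised at B3LYP-D3(BJ)/def2-SVP, the saddle point's and those of the minima on both sides, the barrier in electronic energy above the minimum at the reactant end of the path in the gas phase comes to 56.3 kcal/mol at B3LYP-D3(BJ)/def2-SVP, 56.1 kcal/mol at B3LYP/def2-SVP, 56.0 kcal/mol at M06-2X/def2-TZVP and 54.5 kcal/mol at ωB97M-V/def2-TZVP.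

Where does the product end of the path lie? At the geometry's own level the calculation gives a reaction energy of 32.6 kcal/mol in electronic energy between the minima at the two ends of the path at B3LYP-D3(BJ)/def2-SVP in the gas phase. Leaving the dispersion term out gives a reaction energy of 33.0 kcal/mol in electronic energy between the minima at the two ends of the path at B3LYP/def2-SVP//B3LYP-D3(BJ)/def2-SVP in the gas phase. The next level gives a reaction energy of 31.6 kcal/mol in electronic energy between the minima at the two ends of the path at M06-2X/def2-TZVP//B3LYP-D3(BJ)/def2-SVP in the gas phase. The remaining level gives a reaction energy of 29.3 kcal/mol in electronic energy between the minima at the two ends of the path at ωB97M-V/def2-TZVP//B3LYP-D3(BJ)/def2-SVP in the gas phase.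

How much of the barrier belongs to the dispersion term? According to the calculation, at B3LYP-D3(BJ)/def2-SVP, in electronic energy, the D3(BJ) dispersion term moves the barrier, counted from the minimum at the reactant end of the path, by 0.1 kcal/mol, which counts as about the same.

How does the barrier move when the level is changed on the same geometries? For the first of the two remaining levels, set against B3LYP-D3(BJ)/def2-SVP, M06-2X/def2-TZVP//B3LYP-D3(BJ)/def2-SVP moves the barrier, counted from the minimum at the reactant end of the path, by 0.2 kcal/mol, which counts as about the same, both in electronic energy in the gas phase. For the second, set against B3LYP-D3(BJ)/def2-SVP, ωB97M-V/def2-TZVP//B3LYP-D3(BJ)/def2-SVP lowers the barrier, counted from the minimum at the reactant end of the path, by 1.8 kcal/mol, both in electronic energy in the gas phase.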